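In the reaction as drawn, `[CH:9]#[N+:5][CH2-:7].c1ccc(CC[C:2]#[CH:3])cc1>>c1ccc(CC[C:2]2=[CH:3][CH:9]=[N:5][CH2:7]2)cc1`, C2 carries a chain of two methylene groups ending in a phenyl ring, C3 and C9 each carry one hydrogen, and C7 carries two. As drawn, from left to right, this step is a 1,3-dipolar cycloaddition of a nitrile ylide to an alkyne. One reactant is an open chain of three heavy atoms: C9 is triple-bonded to N5, N5 is singly bonded to C7, the formal positive charge stands on N5, and the formal negative charge stands on C7. The other reactant is a terminal alkyne, with C2 and C3 as its triply bonded carbons. The product is a neutral molecule that holds a five-membered ring with one nitrogen atom in it. Two bonds form: C9-C3 joins the two carbons that carry one hydrogen each, and C7-C2 joins the methylene carbon to the carbon that carries the chain. No bond breaks as drawn. C3-C2 drops to a double bond. C9 and N5 are doubly bonded on the product side. C2 there has three neighbours, C3, C7 and the chain's methylene carbon, and N5 has two and bears no hydrogen. The two levels differ in how the energy is computed, not in the structures: the geometries are those of B3LYP-D3(BJ)/def2-SVP; the comparison is of electronic energies in the gas phase; a reaction energy is the difference between the separate, relaxed molecules of the two sides. For this step the calculation gives a reaction energy of -93.3 kcal/mol at B3LYP-D3(BJ)/def2-SVP and of -87.8 kcal/mol at B3LYP-D3(BJ)/def2-TZVP, a shift of +5.5 kcal/mol. Among the 296 steps counted for this class, the shift has a median of +5.6 kcal/mol, eight of ten from +5.1 kcal/mol to +6.4 kcal/mol; this step, one of those counted, lies inside that span. With a further step of this class in hand, its reaction energy at B3LYP-D3(BJ)/def2-SVP plus 5.6 kcal/mol stands for the one at B3LYP-D3(BJ)/def2-TZVP, allowing 0.8 kcal/mol (how far that span reaches from its median); the margin tells how well the one level can stand in for the other in this class, not how accurate either is. Worked on this step, -93.3 kcal/mol plus 5.6 kcal/mol makes -87.7 kcal/mol; at B3LYP-D3(BJ)/def2-TZVP the calculation gives -87.8 kcal/mol, 0.1 kcal/mol away, inside the margin.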